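`CC(=O)OC[N+:4]([BH-:5](C)C)=[C:6](C)C`

Let us start with who sits where. B5 carries two methyl groups and H5, and the drawing gives it a formal negative charge. N4 has the formal positive charge; it is bonded to B5, to C6 and to a methylene carbon, and that methylene carbon leads through an oxygen atom to an acetyl group. C6 stands double-bonded to N4 and carries two methyl groups, which leaves it with no hydrogen on the left-hand side.

We write the whole step on the board: `CC(=O)OC[N+:4]([BH-:5](C)C)=[C:6](C)C>>CC(=O)OC[N:4]([B:5](C)C)[CH:6](C)C`. On the right-hand side C6 holds two methyl groups, the former H5 and N4, with a single bond to N4. B5 keeps its two methyl groups and its link to N4, and both formal charges are gone. The methylene carbon on N4 and the acetyl group beyond it look the same on both sides. Read across the arrow, H5-C6 forms, B5-H5 breaks and C6-N4 drops to a single bond. H5 changes partner, and both partners, B5 and C6, stay bonded to N4 on either side of the arrow.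

The step drawn here, read from left to right, is a hydride shift from boron to carbon in the Lewis adduct of a borane and an imine. The step starts from the Lewis adduct of the borane and the imine, and the B-N bond stays; the saddle point and the path are computed here for that adduct alone, in the gas phase.

We fix our conventions now, while the board is still free of numbers. The setting, unless another is named: electronic energy, B3LYP-D3(BJ)/def2-SVP, the gas phase, with a barrier measured from the minimum at the reactant end of the path. Charges are IAO charges and bond orders are Wiberg bond orders in the IAO basis.

We keep our eyes on H5 and its two bonds, B5-H5 and H5-C6: once 3% of the stretch of the path in which the bonds change lies behind, the electronic energy at B3LYP-D3(BJ)/def2-SVP in the gas phase has come to 22.4 kcal/mol above the minimum at the reactant end of the path; H5-C6 measures 2.12 Å (bond order 0.05), B5-H5 measures 1.25 Å (0.86).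

Now to the transition state. Where along the path does it lie? 16% of the stretch of the path in which the bonds change lies before the transition state. And how far have H5-C6 and B5-H5 come there, by their bond orders? The two forming and breaking bonds have made 12% of their change in bond order at the transition state, on average: by that measure (under 40% early, over 60% late) it is early; where it lies on the way, in per cent of the stretch, is another measure. How high does the transition state stand? The calculation gives a 22.7 kcal/mol barrier in electronic energy above the minimum at the reactant end of the path at B3LYP-D3(BJ)/def2-SVP in the gas phase, beside a 22.1 kcal/mol barrier in electronic energy above the minimum at the reactant end of the path at ωB97M-V/def2-TZVP//B3LYP-D3(BJ)/def2-SVP in the gas phase. The path runs in one stage.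

Now H5 again, with B5-H5 and H5-C6 in view: once 75% of the stretch of the path in which the bonds change lies behind, the electronic energy at B3LYP-D3(BJ)/def2-SVP in the gas phase has come to 0.7 kcal/mol below the minimum at the reactant end of the path; H5-C6 measures 1.13 Å (bond order 0.82), B5-H5 measures 1.81 Å (0.09).

From the point at 75% of that stretch the energy has 31.4 kcal/mol yet to fall to the minimum at the product end of the path. The step as a whole has a -32.1 kcal/mol reaction energy in electronic energy between the minima at the two ends of the path at B3LYP-D3(BJ)/def2-SVP in the gas phase.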